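`O=c1o[cH:3][cH:5][cH:9][cH:1]1.C[C:8]#[C:4]C=O`

Start with the bonds to be made, C1-C8 and C3-C4, and find them for yourself in `O=c1o[cH:3][cH:5][cH:9][cH:1]1.C[C:8]#[C:4]C=O>>C[C:8]1=[C:4](C=O)[C@@H:3]2OC(=O)[C@H:1]1[CH:9]=[CH:5]2`. The step drawn here, read from left to right, is a Diels-Alder reaction of a 2-pyrone with an alkyne. What are the two molecules? On the left you have `O=c1[cH:1][cH:9][cH:5][cH:3]o1`, a six-membered ring of five carbons and one oxygen, with a carbonyl carbon next to that ring oxygen. Your alkyne is `C[C:8]#[C:4]C=O`, whose triple bond runs between C8 and C4. What sits at the four reacting carbons? C3 carries a hydrogen and is bonded to the ring oxygen. C1 carries a hydrogen and is bonded to the carbonyl carbon. C8 carries a methyl group, and C4 carries an aldehyde group. And the bonds to be broken? The drawing marks none as cut; what you see instead are bonds that change their order. In the ring, C1-C9 drops to a single bond, C5-C3 drops to a single bond, and C9-C5 rises to a double bond. C8-C4 goes from a triple bond to a double bond. The product is `C[C:8]1=[C:4](C=O)[C@H:3]2[CH:5]=[CH:9][C@@H:1]1C(=O)O2`, where C1 and C3 are bridgehead carbons joined by three bridges of two atoms each: C9 and C5, C8 and C4, and the ring oxygen with the carbonyl carbon. As its zero a barrier has the separated molecules; every barrier here is an electronic energy at B3LYP-D3(BJ)/def2-SVP; nothing was optimised in a solvent model: the gas-phase geometries are kept, and the energy in such a model is computed on them as they are. This step's barrier is 17.8 kcal/mol in the gas phase and 19.1 kcal/mol in a conductor-like polarizable continuum model of acetonitrile: the change of medium shifts the barrier by +1.3 kcal/mol. Taking the 389 counted steps of the class together, eight of ten shifts lie from +0.4 kcal/mol to +2.2 kcal/mol, around a median of +1.3 kcal/mol; this step, itself counted, lies within that span. Turning to a further step of this class, the barrier in the gas phase plus 1.3 kcal/mol serves as the estimate of the one in the conductor-like model of acetonitrile; the margin on that is 0.9 kcal/mol, the span's greatest distance from the median; the margin is on the shift alone, not on how true the continuum model is; with 0.9 kcal/mol of margin on 1.3 kcal/mol, eight cases of ten share the sign of the shift, while its size runs from +0.4 kcal/mol to +2.2 kcal/mol. For the step at hand, 17.8 kcal/mol plus 1.3 kcal/mol gives 19.1 kcal/mol, the very value computed in the conductor-like model of acetonitrile, to the tenth; with nothing added the gap would be 1.3 kcal/mol.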